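I start with what is drawn. In `CC[CH:8]=[N+:2]=[N-:6]` the ethyl group sits on C8. C8 also carries one hydrogen. C8 is double-bonded to N2, and N2 is double-bonded to N6. N2 bears a plus charge, N6 bears a minus charge, and N6 carries no group at all. In `c1ccc([C:7]#[CH:9])nc1` a triple bond joins C7 and C9. C7 carries a pyridine ring, attached at the carbon beside the ring nitrogen. C9 carries only a hydrogen.

So each molecule has two different ends. That leaves two ways to pair them, and I write both down. The substituted carbon at nitrogen path bonds C8 to C9 and N6 to C7: `CC[CH:8]=[N+:2]=[N-:6].c1ccc([C:7]#[CH:9])nc1>>CC[C@H:8]1[N:2]=[N:6][C:7](c2ccccn2)=[CH:9]1`. It gives `CC[C@@H:8]1[CH:9]=[C:7](c2ccccn2)[N:6]=[N:2]1`. The substituted carbon at carbon path bonds C8 to C7 and N6 to C9: `CC[CH:8]=[N+:2]=[N-:6].c1ccc([C:7]#[CH:9])nc1>>CC[C@H:8]1[N:2]=[N:6][CH:9]=[C:7]1c1ccccn1`. It gives `CC[C@H:8]1[N:2]=[N:6][CH:9]=[C:7]1c1ccccn1`. Both products hold a ring of five atoms: C8, N2, N6, C7 and C9. On each path two bonds form. C8-N2 drops to a single bond. C7-C9 is drawn triple on one side and double on the other. The atoms are the same in both products. Only the pairing differs.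

Which pairing should be the one to go for? Here I follow the forecaster, who saw only the structures. The forecaster reasoned that the diazo compound would act as a nucleophilic dipole. It reasoned that C8 would be the electron-rich end and that the ethyl group would add to this. It thought that N6 would be the electrophilic end. The forecaster argued that the pyridine ring would pull density from the triple bond. It expected that C9 would be the more electrophilic and more exposed alkyne carbon. It judged that C7 would be able to pass negative character into the ring. The forecaster thought that C8 bonding to C7 would stack two substituents on one forming bond and would pair the wrong ends. The forecaster expected that the substituted carbon at nitrogen path would have the lower barrier, and it guessed a figure for the gap.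

Unless something else is named, barriers are counted from the separated molecules and given in electronic energy, in the gas phase, at ωB97M-V/def2-TZVP//B3LYP-D3(BJ)/def2-SVP. The blind forecast that the substituted carbon at nitrogen path would have the lower barrier does not hold: the barrier in electronic energy above the separated molecules at ωB97M-V/def2-TZVP//B3LYP-D3(BJ)/def2-SVP in the gas phase on the substituted carbon at carbon path, 10.5 kcal/mol, is lower than that on the substituted carbon at nitrogen path, 11.9 kcal/mol. On the size of the gap, the blind forecast of 3.0 kcal/mol for the gap by which the substituted carbon at nitrogen path would lie below the other, both barriers taken in electronic energy above the separated molecules at ωB97M-V/def2-TZVP//B3LYP-D3(BJ)/def2-SVP in the gas phase, came out 4.4 kcal/mol too large.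

Now I go to the saddle points. The charges are IAO charges and the bond orders are of Wiberg's kind, in the IAO basis, at B3LYP-D3(BJ)/def2-SVP. I take the path with N6 on C7. The optimised structure has 2.15 Å for C8-C9 and 2.55 Å for N6-C7 at the transition state of the substituted carbon at nitrogen path. C8-C9 is further along than N6-C7 at the transition state of the substituted carbon at nitrogen path. I turn to the other path. The calculation shows 2.26 Å for C8-C7 and 2.37 Å for N6-C9 at the transition state of the substituted carbon at carbon path. How far along is each path overall? The transition state is early in both paths.

I set the two barriers side by side. The substituted carbon at carbon path is favoured over the substituted carbon at nitrogen path, of the paths computed. The barrier in electronic energy above the separated molecules at ωB97M-V/def2-TZVP//B3LYP-D3(BJ)/def2-SVP in the gas phase of the substituted carbon at nitrogen path lies 1.4 kcal/mol above that of the substituted carbon at carbon path.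

What sets the two saddle points apart? I check the atoms one at a time. I begin with C8. The charge on C8 at the transition state of the substituted carbon at carbon path, -0.12 e, and that at the transition state of the substituted carbon at nitrogen path, -0.12 e, are about the same. Then the alkyne carbons. The path with N6 on C7 has a charge of -0.22 e on C9 at the transition state of the substituted carbon at nitrogen path and a charge of -0.06 e on C7. The path with N6 on C9 has a charge of -0.24 e on C9 at the transition state of the substituted carbon at carbon path and a charge of -0.08 e on C7.

Now the products. The reaction energy in electronic energy between the separate, relaxed molecules of the two sides at ωB97M-V/def2-TZVP//B3LYP-D3(BJ)/def2-SVP in the gas phase on the substituted carbon at carbon path, -62.8 kcal/mol, and that on the substituted carbon at nitrogen path, -63.5 kcal/mol, are about the same.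

One pair of barriers remains. The barrier in electronic energy above the separated molecules at B3LYP-D3(BJ)/def2-SVP in the gas phase on the substituted carbon at carbon path, 6.6 kcal/mol, is lower than that on the substituted carbon at nitrogen path, 7.7 kcal/mol.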